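The bonds of `Clc1ccc([N:4]=[N+:2]=[N-:7])cc1.OC[C:3]#[CH:9]>>OC[c:3]1[n:7][n:2][n:4](-c2ccc(Cl)cc2)[cH:9]1` change in a ring of five atoms at the saddle point: N4, N2 and N7 of the azide, with C3 and C9 of the alkyne.

N4 carries the chlorophenyl ring, N2 stands in the middle of the nitrogen chain, and N7 is its free end. C3 carries the hydroxymethyl group and C9 carries a hydrogen. Two bonds form, N4-C9 and N7-C3, and each joins an end of the chain to an end of the triple bond.

As drawn, from left to right, this step is a 1,3-dipolar cycloaddition of an azide to an alkyne.

Where was this saddle point located? It was optimised at B3LYP-D3(BJ)/def2-SVP, as were the minima on both sides, and each of the other levels in this text is a single point on those geometries.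

What energies belong to the step at that starting level? The level is B3LYP-D3(BJ)/def2-SVP in the gas phase, the energies are given in electronic energy and a barrier is counted from the separated molecules, unless something else is named. The calculation gives a barrier that comes to 11.9 kcal/mol in electronic energy above the separated molecules at B3LYP-D3(BJ)/def2-SVP in the gas phase. For the whole step it finds a -73.2 kcal/mol reaction energy in electronic energy between the separate, relaxed molecules of the two sides at B3LYP-D3(BJ)/def2-SVP in the gas phase.

What becomes of these numbers when the functional stays and the basis set changes? On the same geometries, the step has a barrier that comes to 16.0 kcal/mol in electronic energy above the separated molecules at B3LYP-D3(BJ)/def2-TZVP//B3LYP-D3(BJ)/def2-SVP in the gas phase. The whole step comes out with a -65.3 kcal/mol reaction energy in electronic energy between the separate, relaxed molecules of the two sides at B3LYP-D3(BJ)/def2-TZVP//B3LYP-D3(BJ)/def2-SVP in the gas phase. In electronic energy in the gas phase, the change from B3LYP-D3(BJ)/def2-SVP to B3LYP-D3(BJ)/def2-TZVP//B3LYP-D3(BJ)/def2-SVP raises the barrier, counted from the separated molecules, by 4.1 kcal/mol.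

And when the basis set stays and the functional changes? On those geometries there comes a barrier that comes to 15.3 kcal/mol in electronic energy above the separated molecules at PBE0-D3(BJ)/def2-TZVP//B3LYP-D3(BJ)/def2-SVP in the gas phase. For the whole step there stands a -76.2 kcal/mol reaction energy in electronic energy between the separate, relaxed molecules of the two sides at PBE0-D3(BJ)/def2-TZVP//B3LYP-D3(BJ)/def2-SVP in the gas phase. In electronic energy in the gas phase, the change from B3LYP-D3(BJ)/def2-SVP to PBE0-D3(BJ)/def2-TZVP//B3LYP-D3(BJ)/def2-SVP raises the barrier, counted from the separated molecules, by 3.4 kcal/mol.

What does another functional give on the basis set of the optimisation? The same geometries carry a barrier that comes to 16.6 kcal/mol in electronic energy above the separated molecules at ωB97X-D/def2-SVP//B3LYP-D3(BJ)/def2-SVP in the gas phase. The two sides of the step are separated by a -79.9 kcal/mol reaction energy in electronic energy between the separate, relaxed molecules of the two sides at ωB97X-D/def2-SVP//B3LYP-D3(BJ)/def2-SVP in the gas phase. In electronic energy in the gas phase, the change from B3LYP-D3(BJ)/def2-SVP to ωB97X-D/def2-SVP//B3LYP-D3(BJ)/def2-SVP raises the barrier, counted from the separated molecules, by 4.7 kcal/mol.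

What remains is a change of functional and basis set alike. What does it give for this saddle point? The calculation arrives at a barrier that comes to 16.2 kcal/mol in electronic energy above the separated molecules at M06-2X/6-31G(d)//B3LYP-D3(BJ)/def2-SVP in the gas phase. The whole step carries a -78.5 kcal/mol reaction energy in electronic energy between the separate, relaxed molecules of the two sides at M06-2X/6-31G(d)//B3LYP-D3(BJ)/def2-SVP in the gas phase. In electronic energy in the gas phase, the change from B3LYP-D3(BJ)/def2-SVP to M06-2X/6-31G(d)//B3LYP-D3(BJ)/def2-SVP raises the barrier, counted from the separated molecules, by 4.3 kcal/mol.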